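`C[C:2]1(NN)[O:7][CH2:6][CH:5]1N`

Let us start with the ring in which everything happens: C2, O7, C6 and C5. In the reactant `C[C:2]1(NN)[O:7][CH2:6][CH:5]1N` these four atoms are the oxetane ring itself. C2 carries a methyl group and a hydrazino group, C5 carries an amino group, and C6 is a plain methylene between O7 and C5.

Now we read the products. Formaldehyde, `[O:7]=[CH2:6]`, takes O7 and C6 away with it. The rest, `C/[C:2](NN)=[CH:5]\N`, keeps C2 and C5 with all three substituents. So two ring bonds go: C2-O7 breaks, and C6-C5 breaks. The two ring bonds that remain change in kind: C2-C5 rises to a double bond, and C6-O7 rises to a double bond. It is a ring split into two pieces across opposite edges, and at the saddle point the reacting atoms form a ring of four atoms.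

We found the saddle point, and the minima on either side of it, by optimisation at B3LYP-D3(BJ)/def2-SVP. Every other level we bring in is a single point on those geometries. A word on bookkeeping before any energy goes on the board: what follows is electronic energy at B3LYP-D3(BJ)/def2-SVP in the gas phase wherever nothing else is named, with each barrier counted from the minimum at the reactant end of the path.

How high is the climb out of the oxetane, and where does the path end relative to its start? For the climb, the optimisation level returns a barrier of 34.2 kcal/mol in electronic energy above the minimum at the reactant end of the path at B3LYP-D3(BJ)/def2-SVP in the gas phase. For the far end of the path we have a reaction energy of 7.6 kcal/mol in electronic energy between the minima at the two ends of the path at B3LYP-D3(BJ)/def2-SVP in the gas phase.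

What do the other names give for the same saddle point? We take them one after another. To begin, we get a barrier of 35.1 kcal/mol in electronic energy above the minimum at the reactant end of the path at B3LYP/def2-SVP//B3LYP-D3(BJ)/def2-SVP in the gas phase, and set against B3LYP-D3(BJ)/def2-SVP, B3LYP/def2-SVP//B3LYP-D3(BJ)/def2-SVP moves the barrier, counted from the minimum at the reactant end of the path, by 0.9 kcal/mol, which counts as about the same, both in electronic energy in the gas phase. Its reaction energy we note as a reaction energy of 8.1 kcal/mol in electronic energy between the minima at the two ends of the path at B3LYP/def2-SVP//B3LYP-D3(BJ)/def2-SVP in the gas phase.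

We move along the board. The next single points yield a barrier of 36.8 kcal/mol in electronic energy above the minimum at the reactant end of the path at M06-2X/def2-TZVP//B3LYP-D3(BJ)/def2-SVP in the gas phase. Set against B3LYP-D3(BJ)/def2-SVP, M06-2X/def2-TZVP//B3LYP-D3(BJ)/def2-SVP raises the barrier, counted from the minimum at the reactant end of the path, by 2.6 kcal/mol, both in electronic energy in the gas phase. For the two ends of the path we write down a reaction energy of 12.2 kcal/mol in electronic energy between the minima at the two ends of the path at M06-2X/def2-TZVP//B3LYP-D3(BJ)/def2-SVP in the gas phase.

One name is left on our board. We write its reaction energy down at once, a reaction energy of 14.0 kcal/mol in electronic energy between the minima at the two ends of the path at ωB97M-V/def2-TZVP//B3LYP-D3(BJ)/def2-SVP in the gas phase. For the climb the calculation gives a barrier of 36.4 kcal/mol in electronic energy above the minimum at the reactant end of the path at ωB97M-V/def2-TZVP//B3LYP-D3(BJ)/def2-SVP in the gas phase. Set against B3LYP-D3(BJ)/def2-SVP, ωB97M-V/def2-TZVP//B3LYP-D3(BJ)/def2-SVP raises the barrier, counted from the minimum at the reactant end of the path, by 2.1 kcal/mol, both in electronic energy in the gas phase.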